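In `C[S@:9](=[O:8])[CH2:4][CH2:3]C(F)(F)F` the sulfur S9 carries a methyl group, the oxygen O8 and the methylene carbon C4. The neighbour of C4 is C3, which holds the trifluoromethyl group and the hydrogen H3. The products are `C[S:9][OH:8]` and `[CH2:4]=[CH:3]C(F)(F)F`, and setting them beside the reactant tells which bonds have to change. H3 ends on oxygen, so H3-C3 breaks, H3-O8 forms and O8-S9 drops to a single bond. The sulfur leaves the carbon chain, so C4-S9 breaks. What remains of the chain is an alkene, in which C3-C4 rises to a double bond. The atoms that take part are H3, C3, C4, S9 and O8, all of them within one molecule, and the whole change is written as one step: `C[S@:9](=[O:8])[CH2:4][CH2:3]C(F)(F)F>>C[S:9][OH:8].FC(F)(F)[CH:3]=[CH2:4]`.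

The saddle point of this step and the minima on both sides of it were optimised at B3LYP-D3(BJ)/def2-SVP in the gas phase. Every other level enters as a single point on those same structures. Two questions are then open. By how much does the barrier differ when the energies are taken at another level? And what is the barrier itself at each level?

A convention is needed before any energy is named: barriers are counted from the reactant at its lowest located minimum; unless something else is named they are given in electronic energy, in the gas phase, at B3LYP-D3(BJ)/def2-SVP.

The shifts come before the barriers, and the levels are taken with the basis set changed while the functional is kept, and then with the functional changed as well. For the former of these two changes the calculation finds that in electronic energy in the gas phase, the change from B3LYP-D3(BJ)/def2-SVP to B3LYP-D3(BJ)/def2-TZVP//B3LYP-D3(BJ)/def2-SVP raises the barrier, counted from the reactant at its lowest located minimum, by 7.1 kcal/mol. For the latter, in electronic energy in the gas phase, the change from B3LYP-D3(BJ)/def2-SVP to ωB97X-D/def2-TZVP//B3LYP-D3(BJ)/def2-SVP raises the barrier, counted from the reactant at its lowest located minimum, by 11.9 kcal/mol.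

How high, then, is the saddle point above the sulfoxide at each of the three levels? Taken in the same order of levels, the barrier in electronic energy above the reactant at its lowest located minimum in the gas phase, always with the saddle point and the minima on both sides as optimised at B3LYP-D3(BJ)/def2-SVP, comes to 22.9 kcal/mol at B3LYP-D3(BJ)/def2-SVP, 30.1 kcal/mol at B3LYP-D3(BJ)/def2-TZVP and 34.8 kcal/mol at ωB97X-D/def2-TZVP.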